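Groups at the reacting atoms first, reading `[CH2:8]=[NH+:4][CH2-:5].CS[C:2]#[CH:6]>>CS[C:2]1=[CH:6][CH2:8][NH:4][CH2:5]1`: C2 carries a methylthio group and C6 a single hydrogen, while C8 and C5 are both methylene ends. The step drawn here, read from left to right, is a 1,3-dipolar cycloaddition of an azomethine ylide to an alkyne. On the left, the ylide is a three-atom chain, C8 double-bonded to N4 and N4 single-bonded to C5, with a hydrogen and a formal positive charge on N4 and a formal negative charge on C5. Its partner is the alkyne, with a triple bond between C2 and C6. On the right stands one neutral molecule, a five-membered ring running C2, C6, C8, N4, C5. Two new bonds are there: C8-C6 forms at one end of the chain and C5-C2 at the other. C8-N4 drops to a single bond, and C6-C2 is a double bond in the product. The energies are electronic, in the gas phase; by reaction energy is meant the difference between the separate, relaxed molecules of the two sides; the geometries come from B3LYP-D3(BJ)/def2-SVP and stay the same at both levels. At M06-2X/def2-TZVP this step's reaction energy is -86.0 kcal/mol; at ωB97M-V/def2-TZVP it is -89.9 kcal/mol; the shift is -3.9 kcal/mol. Among the 482 steps counted for this class, the shift has a median of -5.5 kcal/mol, eight of ten from -6.7 kcal/mol to -4.3 kcal/mol; this step is among those counted and lies over that span. Given a further step of the class, its reaction energy at M06-2X/def2-TZVP less 5.5 kcal/mol stands for the one at ωB97M-V/def2-TZVP, usually to within 1.2 kcal/mol, that span's farthest reach from its median; that margin is on the change of level alone. On this step: -86.0 kcal/mol less 5.5 kcal/mol gives -91.5 kcal/mol, against -89.9 kcal/mol at ωB97M-V/def2-TZVP, a gap of 1.6 kcal/mol, outside the margin.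

How often such an estimate holds was counted on some computed cases of the class; for further cases it may hold less often.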